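In `CO[C@@]1(C)C[C@:4]2(C)[N:8]=[N:5][C@H:1]1[N:6]=[N:7]2>>CO[C@@]1(C)C[C:4](C)=[N:8][N:5]=[CH:1]1.[N:6]#[N:7]`, the bridgehead C4 carries a methyl group and the bridgehead C1 carries a hydrogen. C1 is bonded to a quaternary carbon bearing a methoxy group and a methyl group, and C4 is bonded to a methylene carbon; these two neighbours are bonded to each other. Two other bridges span C1 and C4, each a pair of nitrogens joined by a double bond: N5 and N8 in one, N6 and N7 in the other. N5 and N6 both stand on C1, and N7 and N8 both stand on C4. With three bridges of two atoms each, the skeleton holds three six-membered rings, one for each pair of bridges. Of the two nitrogen bridges, the reaction as drawn removes the one made of N6 and N7. For that, C4-N7 breaks and N6-C1 breaks. The freed pair leaves as dinitrogen, and N7-N6 rises to a triple bond. Each bridgehead gives up one single bond to nitrogen, and the valence of carbon is made up within the remaining nitrogen bridge. C4-N8 rises to a double bond, C1-N5 rises to a double bond, and N5-N8 drops to a single bond. The result is `CO[C@]1(C)[CH:1]=[N:5][N:8]=[C:4](C)C1`, a single six-membered ring in which two carbon-nitrogen double bonds flank a nitrogen-nitrogen single bond. Its ring atoms are the two former bridgeheads, the two retained nitrogens, the methylene carbon and the carbon with the methoxy group. In that ring C1 keeps its hydrogen and C4 keeps its methyl group, each now on a carbon of a carbon-nitrogen double bond. C1 and C4 are stereocentres in the reactant and stereocentres no longer in the product, while the carbon with the methoxy group keeps four different substituents on both sides. No bond forms between atoms that are apart in the reactant: the whole change is two breaks and four changes of bond order. How high is the barrier of this step?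

Each number in a solvent rests on single points at the gas-phase geometries, in electronic energy at B3LYP-D3(BJ)/def2-SVP, and is set against the gas phase; the barrier is counted from the minimum at the reactant end of the path; up to 0.5 kcal/mol counts as about the same. The calculation finds a barrier of 9.6 kcal/mol in the gas phase. In the conductor-like model acetonitrile lowers the barrier by 0.1 kcal/mol and toluene leaves it unchanged to the tenth of a kcal/mol: both count as about the same as in the gas phase. In SMD acetonitrile raises the barrier by 0.2 kcal/mol and toluene raises it by 0.1 kcal/mol: both count as about the same as in the gas phase. For each solvent the two continuum models, the conductor-like one and SMD, give barriers within 0.5 kcal/mol of each other. By charge is meant the IAO charge. The labelled atoms are the bridgeheads C1 and C4 and the nitrogens N5, N6, N7 and N8, and the bonds that change at them are C4-N7, N6-C1, C4-N8, C1-N5, N5-N8 and N7-N6. At the transition state the labelled atoms bear about as much charge, signs aside, as at the reactant end of the path. In every 100 steps computed alike whose labelled atoms bear about as much charge, signs aside, at the transition state, acetonitrile in the conductor-like model lowers the barrier in 51, raises it in 16 and leaves it about the same in 33: this step belongs to the 33 with about the same barrier; in SMD acetonitrile leaves this step's barrier about the same.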